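How high is the barrier for this step, and how near does a reading of the bare structures come to it?

Let us begin with what the forecaster could see, and what it could not. It had the drawn reaction, `FC(F)(F)/[CH:6]=[CH:5]/[CH:7]=[CH2:3].c1cncc(C[CH:9]=[O:8])c1>>FC(F)(F)[C@H:6]1[CH:5]=[CH:7][CH2:3][C@@H:9](Cc2cccnc2)[O:8]1`, along with the bonds that change, the level of theory and the medium. It had no number of the calculation: no energy, no length, no charge.

As drawn, from left to right, this step is a hetero-Diels-Alder reaction of a diene with a heterodienophile. Partner A is `[CH2:3]=[CH:7]/[CH:5]=[CH:6]/C(F)(F)F`, which bears C3, C5, C6 and C7, and partner B is `[O:8]=[CH:9]Cc1cccnc1`, which bears O8 and C9.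

Read the drawing slowly with me. C3 is the methylene end of the diene. C6 is the other end, and it carries the trifluoromethyl group. C9 is the aldehyde carbon, joined by a methylene to the pyridine ring, and O8 is its oxygen. Two bonds form, C3-C9 and C6-O8. Keep those two bonds in mind. Six atoms close a ring in the product: O8, C6, C5, C7, C3 and C9. Inside that ring C7-C5 rises to a double bond. C3-C7 drops to a single bond, C5-C6 drops to a single bond and C9-O8 drops to a single bond.

Now put yourself in the forecaster's place. The forecaster reasoned that the trifluoromethyl group would drain electron density from the diene. It judged the carbonyl to be an electron-poor partner too, so neither donor-acceptor pairing would be well developed. It reasoned that a carbonyl partner would be demanding even with a simple diene, and that the deactivated diene should push the barrier higher still. The forecaster reasoned that C9 would be the electrophilic site and that C3 would be the more electron-rich end of the diene. That should bring C3-C9 close at the transition state. It expected C6-O8 to stay long, since a weakly nucleophilic oxygen would be meeting a carbon deactivated by the trifluoromethyl group. The forecaster concluded that the transition state would be central overall, since both partners should lose only part of their pi character and one bond should still be long.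

Let us now go to the calculation, one question at a time. What does the path look like? The path runs in one stage. The transition state on it is the endo one, and its reacting atoms form a ring of six atoms.

Next comes the height of the climb. Unless something else is named, barriers are counted from the separated molecules and given in electronic energy, in the gas phase, at ωB97M-V/def2-TZVP//B3LYP-D3(BJ)/def2-SVP. Begin with what each partner pays and what the pair recovers. The 28.4 kcal/mol of electronic energy to distort partner A, the 16.2 kcal/mol of electronic energy to distort partner B and the electronic interaction energy of -27.1 kcal/mol between them add up to the barrier of 17.5 kcal/mol in electronic energy above the separated molecules at B3LYP-D3(BJ)/def2-SVP in the gas phase. The figure to carry forward is a barrier that comes to 24.4 kcal/mol in electronic energy above the separated molecules at ωB97M-V/def2-TZVP//B3LYP-D3(BJ)/def2-SVP in the gas phase. The blind forecast of 30.0 kcal/mol for the barrier in electronic energy above the separated molecules at ωB97M-V/def2-TZVP//B3LYP-D3(BJ)/def2-SVP in the gas phase proved 5.6 kcal/mol too high. For the step as a whole, the calculation arrives at a -29.6 kcal/mol reaction energy in electronic energy between the separate, relaxed molecules of the two sides at ωB97M-V/def2-TZVP//B3LYP-D3(BJ)/def2-SVP in the gas phase.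

The frontier orbitals are our next stop. The calculation places the HOMO of partner A at -7.1 eV at B3LYP-D3(BJ)/def2-SVP, along with the LUMO of partner A at -1.8 eV at B3LYP-D3(BJ)/def2-SVP. For the aldehyde it places the HOMO of partner B at -6.9 eV at B3LYP-D3(BJ)/def2-SVP, along with the LUMO of partner B at -1.0 eV at B3LYP-D3(BJ)/def2-SVP. The gap from the HOMO of partner B to the LUMO of partner A at B3LYP-D3(BJ)/def2-SVP, 5.1 eV, is smaller than the gap from the HOMO of partner A to the LUMO of partner B at B3LYP-D3(BJ)/def2-SVP, 6.1 eV.

Turn now to the geometry. As a yardstick, the optimised structures have C3-C9 at 1.54 Å at the product end of the path and C6-O8 at 1.41 Å. The saddle point shows C3-C9 at 2.00 Å at the transition state. The forecast of 2.05 Å for C3-C9 proved 0.05 Å too long, which counts as a hit. Its partner in the new ring appears as C6-O8 at 2.05 Å. The forecast of 2.40 Å for C6-O8 proved 0.35 Å too long.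

We need one definition for the remaining questions: by bond order is meant the Wiberg bond order in the IAO basis, by charge the IAO charge, at B3LYP-D3(BJ)/def2-SVP. Which way does charge travel between the two molecules? Partner A has given up 0.19 e of charge at the transition state, and partner B has taken up 0.19 e of charge at the transition state. Look at the two ends of the carbonyl group. The calculation has 0.28 e on C9 at the reactant end of the path and 0.17 e on C9 at the transition state. Beside these stand -0.38 e on O8 at the reactant end of the path and -0.45 e on O8 at the transition state.

Last, the bonds themselves. The two new links show C3-C9 with a bond order of 0.50 and C6-O8 with a bond order of 0.34. The diene frame carries C7-C5 with a bond order of 1.41, C3-C7 with a bond order of 1.39 and C5-C6 with a bond order of 1.47. The carbonyl group has C9-O8 with a bond order of 1.42. C3-C9 stands at 51% of its change in bond order, and C6-O8 stands at 35% of its change in bond order. The two forming bonds have made 43% of their change in bond order on average, with a synchronicity of 0.81 at the transition state. The blind forecast that the transition state would be central holds: this is a central transition state.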